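The bonds to be made and broken can be read from the labels of the reaction as drawn, `C=[CH:1][C:3](=O)[NH:8]C(C)N>>CC(N)[N:8]=[C:3]=O.C=[CH2:1]`: C1-H8 forms, N8-H8 breaks and C3-C1 breaks, while N8-C3 rises to a double bond. Its class: steps of two public data sets, computed anew, in which bonds between the same elements form, break and change their order in the same pattern.

What is the reactant? It is one molecule, `C=[CH:1][C:3](=O)[NH:8]C(C)N`, an amide with a vinyl group on its carbonyl carbon. C1 bears one hydrogen, a double bond to a methylene end and a single bond to C3. C3 bears the carbonyl oxygen and N8 as well as C1.

What sits at the nitrogen? N8 bears H8, C3 and a carbon that carries a methyl group, an amino group and one hydrogen. That carbon and its groups have no part in the bonds that change.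

Where does the hydrogen go? H8 leaves N8 and ends on C1, and C1 stands two bonds away from N8, across C3. Two bonds break in this step and one forms. At the saddle point the reacting atoms C1, C3, N8 and H8 form a ring of four atoms.

What comes out? Two molecules separate. One is `CC(N)[N:8]=[C:3]=O`, an isocyanate, in which N8 has lost its hydrogen and C3 bears two double bonds, one to N8 and one to oxygen. The other is `C=[CH2:1]`, ethene, in which C1 bears the former H8 in the place that C3 held.

Electronic energies in the gas phase, barriers from the minimum at the reactant end of the path; both levels on geometries from B3LYP-D3(BJ)/def2-SVP. -0.7 kcal/mol: by so much this step's barrier moves from M06-2X/def2-TZVP, 80.6 kcal/mol, to ωB97M-V/def2-TZVP, 79.9 kcal/mol. For that change the class's median is -0.5 kcal/mol over 175 steps computed alike; eight of ten lie between -2.0 kcal/mol and +0.7 kcal/mol; this step lies inside that span. A small median move, -0.5 kcal/mol: what counts on a next step of this class computed alike is the allowance, 1.5 kcal/mol around the barrier at M06-2X/def2-TZVP with the median added: it held in eight of ten or more of these steps. For this step the sum is 80.1 kcal/mol and the barrier at ωB97M-V/def2-TZVP 79.9 kcal/mol: 0.2 kcal/mol apart, within the allowance; taken as it is, the barrier at M06-2X/def2-TZVP misses that at ωB97M-V/def2-TZVP by 0.7 kcal/mol; this step is itself among the 175 steps counted.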